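`CC(C)(C)OC(=O)[CH:5]=[N+:8]=[N-:4].Cl[C:3]#[CH:1]`

Let us start with the bonds. Two new bonds have to be made: C5-C1 forms, between the diazo carbon and the hydrogen-bearing end of the alkyne, and N4-C3 forms, between the terminal nitrogen and the carbon that carries chlorine. As drawn, C1-C3 drops to a double bond. C5-N8 drops to a single bond. Nothing is broken outright.

We write the two molecules side by side: `CC(C)(C)OC(=O)[CH:5]=[N+:8]=[N-:4]` with its tert-butyl ester group on C5, and `Cl[C:3]#[CH:1]`. The whole step is `CC(C)(C)OC(=O)[CH:5]=[N+:8]=[N-:4].Cl[C:3]#[CH:1]>>CC(C)(C)OC(=O)[C@H:5]1[N:8]=[N:4][C:3](Cl)=[CH:1]1`. The product `CC(C)(C)OC(=O)[C@@H:5]1[CH:1]=[C:3](Cl)[N:4]=[N:8]1` is a ring of five members as drawn, with chlorine on C3 next to N4 and the ester group on C5.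

At the saddle point the reacting atoms C5, N8, N4, C3 and C1 form a ring of five atoms, and the ester carbonyl group is s-trans to the C5-N8 bond. The saddle point and the minima on both sides are optimised at B3LYP-D3(BJ)/def2-SVP in the gas phase; each of the other levels is a single point on those structures.

Now the questions for the board. How high is the barrier of this step? By how much does the number differ when we take the same structures to another level? Which way does each shift go?

A convention before any energy: what follows is electronic energy at B3LYP-D3(BJ)/def2-SVP in the gas phase wherever nothing else is named, with each barrier counted from the separated molecules.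

We take the shifts in the order of the names, beginning with the two levels of one family. In the calculation, going from B3LYP-D3(BJ)/def2-SVP to M06-2X/6-31G(d)//B3LYP-D3(BJ)/def2-SVP, in electronic energy in the gas phase, raises the barrier, counted from the separated molecules, by 1.8 kcal/mol. With the other basis set of that family, going from B3LYP-D3(BJ)/def2-SVP to M06-2X/6-311+G(d,p)//B3LYP-D3(BJ)/def2-SVP, in electronic energy in the gas phase, raises the barrier, counted from the separated molecules, by 3.0 kcal/mol.

Then the second family. Here going from B3LYP-D3(BJ)/def2-SVP to ωB97X-D/6-311+G(d,p)//B3LYP-D3(BJ)/def2-SVP, in electronic energy in the gas phase, raises the barrier, counted from the separated molecules, by 3.6 kcal/mol. For the remaining level, going from B3LYP-D3(BJ)/def2-SVP to ωB97X-D/def2-TZVP//B3LYP-D3(BJ)/def2-SVP, in electronic energy in the gas phase, raises the barrier, counted from the separated molecules, by 5.7 kcal/mol.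

Now the barriers themselves, beginning with the geometry's own level. The optimisation yields a barrier in electronic energy above the separated molecules at B3LYP-D3(BJ)/def2-SVP in the gas phase that comes to 15.3 kcal/mol. The single points then give a barrier in electronic energy above the separated molecules at M06-2X/6-31G(d)//B3LYP-D3(BJ)/def2-SVP in the gas phase that comes to 17.1 kcal/mol. Next on the board stands a barrier in electronic energy above the separated molecules at M06-2X/6-311+G(d,p)//B3LYP-D3(BJ)/def2-SVP in the gas phase that comes to 18.3 kcal/mol. In the second family we write a barrier in electronic energy above the separated molecules at ωB97X-D/6-311+G(d,p)//B3LYP-D3(BJ)/def2-SVP in the gas phase that comes to 19.0 kcal/mol. The final entry is a barrier in electronic energy above the separated molecules at ωB97X-D/def2-TZVP//B3LYP-D3(BJ)/def2-SVP in the gas phase that comes to 21.1 kcal/mol.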